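The problem as it is set. Take the step `[H]/N=[CH:7]/[O:2][C:1](C(C)(C)O)=[CH2:4]>>[H]/N=[CH:7]/[CH2:4][C:1](C(C)(C)O)=[O:2]`. I want the convention fixed at once: energies are given in electronic energy at B3LYP-D3/TZVP in the gas phase, unless something else is named, and a barrier is counted from the reactant as the data set optimised it on its own. The RGD1 data set gives the energies, at B3LYP-D3/TZVP; ours, on the set's geometries, are the bond orders and charges, at B3LYP-D3(BJ)/def2-SVP; the set assigned the saddle point to this reaction with a trained classifier, and it reports no path followed from it at a DFT level. The data set lists this step in the opposite direction: the side told here as the reactant is the one that it lists as the product, and the barrier told here is counted from the data set's own energies of the saddle point and of that side. How high is the barrier, and where does the transition state stand between the two sides?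

I read the structures. In the reactant C7 is the imine carbon, and it is bonded to O2. O2 sits on C1. C1 also carries the hydroxy-bearing carbon with its two methyl groups, and it has a double bond to the methylene carbon C4. In the product C7 is bonded to C4, and C1 has a double bond to O2. I commit to the list. C7-O2 breaks. C7-C4 forms. C1-C4 drops to a single bond. C1-O2 rises to a double bond. An enol ether on one side, a ketone on the other.

Which ring? C7 gives up O2 and takes C4, and only C1 stands between those two. So the reacting atoms are C7, O2, C1 and C4, a ring of four atoms.

What would one expect from that? The forecaster reasoned that a shift across a three-atom array within so small a ring has no good orbital match for a compact arrangement. It pictured a polarised saddle point, with an imidoyl fragment partly parted from an enolate-like fragment. The forecaster thought that such an arrangement should be costly. It reasoned that the imine nitrogen should steady the separated charge somewhat, so that the cost should fall toward the cheaper side of four-centre shifts. It expected both partial bonds to be stretched, with the forming one a little longer than the breaking one.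

Now the geometry. The calculation gives C7-O2 at 1.75 Å and C7-C4 at 2.04 Å at the transition state. On the breaking bond: the forecast of 1.98 Å for C7-O2 was 0.23 Å too long. On the forming bond: the forecast of 2.10 Å for C7-C4 was 0.06 Å too long, which counts as a hit.

How far has each bond changed? A word on terms: by bond order is meant the Wiberg bond order in the IAO basis, by charge the IAO charge, at B3LYP-D3(BJ)/def2-SVP on the data set's geometries. For the two bonds to C7 the calculation gives a C7-O2 bond order of 0.51 at the transition state and a C7-C4 bond order of 0.46. As shares: C7-O2 stands at 51% of its change in bond order, and C7-C4 stands at 45% of its change in bond order. The two bonds within the enol unit show a C1-C4 bond order of 1.30 and a C1-O2 bond order of 1.45. Is the ring polarised? The charges that the calculation gives are 0.19 e on C7, -0.46 e on C4 and -0.35 e on O2. For the position I take the mean: on average the two forming and breaking bonds stand at 48% of their change in bond order. I commit: this is a central transition state.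

Now the height. The calculation gives a barrier in electronic energy at B3LYP-D3/TZVP in the gas phase (above the reactant as the data set optimised it on its own) that comes to 56.7 kcal/mol. On the barrier: the blind forecast of 40.0 kcal/mol for the barrier in electronic energy at B3LYP-D3/TZVP in the gas phase (above the reactant as the data set optimised it on its own) was 16.7 kcal/mol too low.

What of the two sides against each other? The calculation gives a -12.5 kcal/mol reaction energy in electronic energy at B3LYP-D3/TZVP in the gas phase (between the molecules of the two sides, each as the data set optimised it on its own). For the way back it gives a reverse barrier of 69.2 kcal/mol in electronic energy at B3LYP-D3/TZVP in the gas phase (above the product as the data set optimised it on its own).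

In short: a barrier of 56.7 kcal/mol in electronic energy at B3LYP-D3/TZVP in the gas phase (above the reactant as the data set optimised it on its own); a central transition state.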